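`COC(=O)C[N:3]=[N+:1]=[N-:5].c1coc([C:2]#[CH:6])n1`

Two bonds have to form, N3-C6 and N5-C2, and I write the reaction down to see them: `COC(=O)C[N:3]=[N+:1]=[N-:5].c1coc([C:2]#[CH:6])n1>>COC(=O)C[n:3]1[n:1][n:5][c:2](-c2ncco2)[cH:6]1`. No bond is drawn as breaking.

I read the left side. The azide is a chain of three nitrogens: N3, N1 and N5. N1 sits in the middle. N3 carries the methylene group, and that methylene group carries the methyl ester. N1 bears the formal positive charge and N5 the formal negative charge. The alkyne has two carbons, C2 and C6, joined by a triple bond. C2 carries the oxazole ring through a single bond. C6 carries a hydrogen.

Now the right side. N3, N1, N5, C2 and C6 stand in one new ring. I walk round it: N3 to N1, N1 to N5, N5 to C2, C2 to C6, C6 back to N3. The ester side chain stays on N3. The oxazole ring stays on C2. The hydrogen stays on C6. N1 gets no new neighbour. C6 gets N3 as a new neighbour, and C2 gets N5. The two ends of the azide chain have met the two ends of the alkyne. The step drawn here, read from left to right, is a 1,3-dipolar cycloaddition of an azide to an alkyne.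

I need a yardstick for the energies and one for the bonds. The level is B3LYP-D3(BJ)/def2-SVP in the gas phase and the energies are given in electronic energy, unless something else is named; a barrier is counted from the complex of the two partners. By bond order is meant the Wiberg bond order in the IAO basis.

I take the path from the reactant end. The atoms I look at are N3 and C6, and N5 and C2. How long are the two bonds at this point, and how high is the energy? At 26% of the stretch of the path in which the bonds change the electronic energy at B3LYP-D3(BJ)/def2-SVP in the gas phase is 21.8 kcal/mol above the complex of the two partners, with N3-C6 at 2.09 Å (bond order 0.31), N5-C2 at 2.34 Å (0.21).

Where does the transition state lie? The transition state comes at 29% of the stretch of the path in which the bonds change.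

How high is the climb? The calculation gives a barrier of 22.0 kcal/mol in electronic energy above the complex of the two partners at B3LYP-D3(BJ)/def2-SVP in the gas phase. Beside it stands a barrier of 25.2 kcal/mol in electronic energy above the complex of the two partners at ωB97M-V/def2-TZVP//B3LYP-D3(BJ)/def2-SVP in the gas phase.

How far have the bond changes come at the transition state? Judged by how far the bond changes have come at the transition state, 24% on average (under 40% early, over 60% late), the transition state is early; the per cent of the stretch says where it lies on the way, which is another measure. The path runs in one stage.

I go on towards the product end and look again at N3 and C6, then at N5 and C2. What are the two distances at this point? At 96% of the stretch of the path in which the bonds change the electronic energy at B3LYP-D3(BJ)/def2-SVP in the gas phase is 46.5 kcal/mol below the complex of the two partners, with N3-C6 at 1.40 Å (bond order 1.20), N5-C2 at 1.44 Å (1.19).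

At 96% of that stretch the path is not yet at its end: the energy there lies 21.9 kcal/mol above the minimum at the product end of the path. The step carries a -68.4 kcal/mol reaction energy in electronic energy between the minima at the two ends of the path at B3LYP-D3(BJ)/def2-SVP in the gas phase.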